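`FC(F)(F)O/[C:2](=[CH:3]\CCC[CH:4]=[CH2:6])[CH:5]=[CH2:8]`

Take nothing on trust and begin with what is drawn. C2 carries the trifluoromethoxy group and stands between C3 and C5. C5 is joined to the methylene end C8. C3 is tied through three methylene groups to C4, and C4 is joined to the methylene end C6.

The step as drawn is `FC(F)(F)O/[C:2](=[CH:3]\CCC[CH:4]=[CH2:6])[CH:5]=[CH2:8]>>FC(F)(F)O[C:2]1=[CH:5][CH2:8][CH2:6][C@@H:4]2CCC[C@@H:3]21`. As drawn, from left to right, this step is an intramolecular Diels-Alder reaction.

Two bonds form, C3-C4 and C8-C6. C2-C5 rises to a double bond, while C3-C2, C5-C8 and C4-C6 each drop to a single bond. The product as drawn holds a five-membered ring fused to a six-membered ring.

The forecaster judged that neither the plain terminal alkene nor the oxygen group on C2 would polarise the two partners strongly. It expected a barrier typical of an unactivated pair held by a tether. The forecaster reasoned that C3-C4 would change before C8-C6 because the short tether should hold C3 and C4 close and the oxygen on C2 should raise the orbital coefficient at C3. The forecaster expected a central transition state. It also expected a single stage, with one transition state and no intermediate.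

Now the checks. Unless the sentence names something else, read every energy as electronic energy at B3LYP-D3(BJ)/def2-SVP in the gas phase and every barrier as measured from the minimum at the reactant end of the path. Bond orders are Wiberg bond orders in the IAO basis.

How far apart do C3 and C4, and C8 and C6, actually stand at the first point worth checking? The point at 1% of the stretch of the path in which the bonds change has an electronic energy at B3LYP-D3(BJ)/def2-SVP in the gas phase of 9.3 kcal/mol above the minimum at the reactant end of the path, with 2.72 Å for C3-C4 (bond order 0.05), 2.68 Å for C8-C6 (0.07).

Where on that stretch is the saddle point? The transition state lies at 43% of the stretch of the path in which the bonds change. In the calculation the climb to it comes out as a barrier of 25.5 kcal/mol in electronic energy above the minimum at the reactant end of the path at ωB97M-V/def2-TZVP//B3LYP-D3(BJ)/def2-SVP in the gas phase, and as a barrier of 20.0 kcal/mol in electronic energy above the minimum at the reactant end of the path at B3LYP-D3(BJ)/def2-SVP in the gas phase. On its height, the blind forecast of 24.0 kcal/mol for the barrier in electronic energy above the minimum at the reactant end of the path at B3LYP-D3(BJ)/def2-SVP in the gas phase was 4.0 kcal/mol too high.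

How far have C3-C4 and C8-C6 moved at the saddle point? The blind forecast that the transition state would be central does not hold: the two forming bonds have made 36% of their change in bond order at the transition state, on average: by that measure (under 40% early, over 60% late) it is early; where it lies on the way, in per cent of the stretch, is another measure.

And what do C3-C4 and C8-C6 show at the next point worth checking? The point at 49% of the stretch of the path in which the bonds change has an electronic energy at B3LYP-D3(BJ)/def2-SVP in the gas phase of 19.2 kcal/mol above the minimum at the reactant end of the path, with 2.29 Å for C3-C4 (bond order 0.40), 2.09 Å for C8-C6 (0.53). The path goes on beyond the point at 49% of that stretch: the energy there is still 57.1 kcal/mol above the minimum at the product end of the path. The calculation gives a reaction energy that comes to -37.9 kcal/mol in electronic energy between the minima at the two ends of the path at B3LYP-D3(BJ)/def2-SVP in the gas phase.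

Do C3-C4 and C8-C6 change together or one after the other? C3-C4 is half changed at 55% of the stretch of the path in which the bonds change, and C8-C6 is half changed at 48% of that stretch. The blind forecast that C3-C4 would change before C8-C6 along the path is one the numbers lean against: they put C8-C6 ahead, though not by enough on every measure for a firm call.

And how many stages does the path have? The forecast that the path would run in one stage holds: along the path the bonds change in one stage.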